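Look at the drawing before you think about any energy: `CC(C)Cc1ccc[n:6][c:7]1[N:9]=[N+:2]=[N-:1]>>CC(C)Cc1ccc[n:6]2[c:7]1[n:9][n:2][n:1]2`. What sits on the reacting atoms? C7 is a carbon of a six-membered ring, and it carries the azide chain through N9. The ring nitrogen N6 stands right beside C7. On the other side of C7, the neighbouring ring carbon carries an isobutyl group. The chain runs from N9 through N2 to the terminal nitrogen N1. As drawn, N2 has a formal positive charge and N1 a formal negative charge. What has to happen? The new bond N6-N1 forms between the ring nitrogen and the end of the chain. No bond breaks in this step. The product has a five-membered ring of four nitrogens and one carbon, fused to the six-membered ring.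

As drawn, from left to right, this step is an azide-tetrazole ring closure.

Two questions are now open. How high is the saddle point between these two structures? And how does that number change with the starting point of the count and with the level of theory?

Energies are given in electronic energy at ωB97M-V/def2-TZVP//B3LYP-D3(BJ)/def2-SVP in the gas phase, unless something else is named, and a barrier is counted from the reactant at its lowest located minimum.

How high is it, then? The calculation gives this ring closure a 19.9 kcal/mol barrier in electronic energy above the reactant at its lowest located minimum at ωB97M-V/def2-TZVP//B3LYP-D3(BJ)/def2-SVP in the gas phase.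

Now, where do you start counting? You have one molecule here, and the path begins at a minimum of its own. Count from that minimum, and the same saddle point has a 19.4 kcal/mol barrier in electronic energy above the minimum at the reactant end of the path at ωB97M-V/def2-TZVP//B3LYP-D3(BJ)/def2-SVP in the gas phase.

What about the level of theory? Keep the structures fixed and change only the energy evaluation. The barrier in electronic energy above the reactant at its lowest located minimum in the gas phase, always with the saddle point and the minima on both sides as optimised at B3LYP-D3(BJ)/def2-SVP, comes to 20.0 kcal/mol at B3LYP-D3(BJ)/def2-SVP, 23.3 kcal/mol at M06-2X/def2-TZVP, 20.3 kcal/mol at PBE0-D3(BJ)/def2-SVP, 19.8 kcal/mol at PBE0-D3(BJ)/def2-TZVP and 19.9 kcal/mol at ωB97M-V/def2-TZVP.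

Next, compare the levels one at a time with the one that built the geometries. For the first comparison, in electronic energy in the gas phase, the change from B3LYP-D3(BJ)/def2-SVP to PBE0-D3(BJ)/def2-SVP//B3LYP-D3(BJ)/def2-SVP moves the barrier, counted from the reactant at its lowest located minimum, by 0.3 kcal/mol, which counts as about the same. For the second, in electronic energy in the gas phase, the change from B3LYP-D3(BJ)/def2-SVP to PBE0-D3(BJ)/def2-TZVP//B3LYP-D3(BJ)/def2-SVP moves the barrier, counted from the reactant at its lowest located minimum, by 0.2 kcal/mol, which counts as about the same. For the third, in electronic energy in the gas phase, the change from B3LYP-D3(BJ)/def2-SVP to M06-2X/def2-TZVP//B3LYP-D3(BJ)/def2-SVP raises the barrier, counted from the reactant at its lowest located minimum, by 3.3 kcal/mol.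

And where does the step lead? The step has a -0.2 kcal/mol reaction energy in electronic energy between the minima at the two ends of the path at B3LYP-D3(BJ)/def2-SVP in the gas phase. The same step has a -6.0 kcal/mol reaction energy in electronic energy between the minima at the two ends of the path at ωB97M-V/def2-TZVP//B3LYP-D3(BJ)/def2-SVP in the gas phase.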